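`CO[C:1]([CH+][C:8](C(C)(C)C)=[CH2:9])=[CH2:6]`

Notes to self. C6 and C9 are both bare methylene ends; C6 is double-bonded to C1, which carries a methoxy group, and C9 is double-bonded to C8, which carries a tert-butyl group: `CO[C:1]([CH+][C:8](C(C)(C)C)=[CH2:9])=[CH2:6]>>CO[C+:1]1C=[C:8](C(C)(C)C)[CH2:9][CH2:6]1`.

As drawn, from left to right, this step is a 4 pi electrocyclic ring closure of a pentadienyl cation.

The reactant is an open-chain cation with a backbone of five carbons: C6, C1, an unlabelled carbon, C8, C9. Its formal positive charge stands on that unlabelled carbon, which bears one hydrogen and is bonded to C1 and to C8. A double bond lies on each side of it, C6-C1 on one and C8-C9 on the other.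

The product is also a cation, and it has one ring. That ring has five members, all of them carbon.

New on the product side is C6-C9, a single bond between the two methylene ends, and it closes the ring. C6-C1 drops to a single bond, and C8-C9 drops to a single bond. No connection between atoms in the reactant is gone in the product. The ring's double bond joins C8 to the unlabelled carbon. The formal positive charge of the product stands on C1, the ring carbon with the methoxy group, bonded to C6 and to the unlabelled carbon.

The comparison is of electronic energies in the gas phase; reaction energies are differences between the reactant and the product, each at its lowest located minimum; one set of geometries, optimised at B3LYP-D3(BJ)/def2-SVP, serves both levels. The reaction energy of this step is -51.8 kcal/mol at M06-2X/def2-TZVP, -53.7 kcal/mol at ωB97M-V/def2-TZVP; that is a shift of -1.9 kcal/mol. Over 202 counted steps of this class, the median shift is -2.3 kcal/mol and eight of ten fall between -3.2 kcal/mol and -1.6 kcal/mol; this step is among those counted and lies inside that span. With a further step of this class in hand, the class's rule gives that step's reaction energy at ωB97M-V/def2-TZVP as the one at M06-2X/def2-TZVP less 2.3 kcal/mol, give or take 0.9 kcal/mol, as far as that span reaches from the median; the margin is on the shift between the two levels alone, not on how accurate either level is. On this step: -51.8 kcal/mol less 2.3 kcal/mol gives -54.1 kcal/mol; the calculation at ωB97M-V/def2-TZVP has -53.7 kcal/mol, a gap of 0.4 kcal/mol, inside the margin.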